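`O=C(c1cccc([C:9]#[N+:8][S-:4])c1)C(F)(F)F.CO[CH:6]=[CH2:5]>>CO[C@H:6]1[S:4][N:8]=[C:9](c2cccc(C(=O)C(F)(F)F)c2)[CH2:5]1`

`O=C(c1cccc([C:9]#[N+:8][S-:4])c1)C(F)(F)F.C[CH:6]=[CH2:5]>>C[C@H:6]1[S:4][N:8]=[C:9](c2cccc(C(=O)C(F)(F)F)c2)[CH2:5]1`

As drawn, from left to right, either reaction is a 1,3-dipolar cycloaddition of a nitrile sulfide to an alkene.

The single change between the two structures is the group on C6: the methoxy member has a methoxy group there, attached through its oxygen, and the methyl member has a methyl group. This group stands directly on an atom that gains a bond. The alkene of the methoxy member is methyl vinyl ether and that of the methyl member is propene. In each, C5 is the terminal methylene carbon and C6 is the alkene carbon that holds one hydrogen and the varied group.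

The other partner is the same molecule in both members, a nitrile sulfide. Its chain runs from C9 through N8 to S4, with a formal positive charge on N8 and a formal negative charge on S4. C9 is attached to a benzene ring, and the position meta to C9 on that ring holds a ketone carbonyl that bears a trifluoromethyl group.

In both reactions, two bonds form: C9-C5 and S4-C6. C5-C6 drops to a single bond, and C9-N8, drawn triple in the reactant, is drawn double in the product. Each product contains a five-membered ring of one sulfur, one nitrogen and three carbons. In that ring, S4 is bonded to N8 and C6, and C5 is a methylene between C6 and C9. The varied group stays on C6, next to S4, and the aryl ketone stays on C9.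

Both levels use one set of geometries, optimised at B3LYP-D3(BJ)/def2-SVP; electronic energy and the gas phase apply to every barrier here; gaps of 1.0 kcal/mol or less are left uncalled; either member's barrier starts from the separated molecules.

The methoxy member's barrier stands at 2.3 kcal/mol and the methyl member's at 3.6 kcal/mol at B3LYP-D3(BJ)/def2-SVP: the methoxy member has the lower barrier, by 1.3 kcal/mol.

At ωB97M-V/def2-TZVP, the methoxy member has a barrier of 7.8 kcal/mol and the methyl member one of 8.3 kcal/mol; at 0.5 kcal/mol apart the two are too close to call.

From B3LYP-D3(BJ)/def2-SVP to ωB97M-V/def2-TZVP the methoxy member's barrier moves by +5.5 kcal/mol and the methyl member's by +4.7 kcal/mol; the gap, the methyl member's barrier less the methoxy member's, goes from +1.3 kcal/mol to +0.5 kcal/mol: a move of 0.8 kcal/mol.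

Among 522 counted pairs that 364 reactions of the class form, the median size of a barrier's move is 5.1 kcal/mol, that of a gap's move 0.4 kcal/mol; 0.8 kcal/mol or less is the move of eight gaps in ten; counted over the 284 pairs whose gap is called at B3LYP-D3(BJ)/def2-SVP: the same order at ωB97M-V/def2-TZVP in 243, the other order in none, too close to call in 41; this pair is among those counted.

If a further pair of this class is in question, take the gap at B3LYP-D3(BJ)/def2-SVP as the estimate of the gap at ωB97M-V/def2-TZVP, usually to within 0.8 kcal/mol; a barrier by itself moves by 5.1 kcal/mol in the median, at least twice as far as a gap (0.4 kcal/mol); these numbers leave aside how near either level comes to the truth.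

For this pair the gap's move is 0.8 kcal/mol: within the 0.8 kcal/mol that covers eight cases of ten; the pair's order, called at B3LYP-D3(BJ)/def2-SVP, comes too close to call at ωB97M-V/def2-TZVP.

How often such an estimate holds was counted on some computed cases of the class; for further cases it may hold less often.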